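`Fc1ccc([N:8]=[N+:5]=[N-:6])cc1.COB(OC)[CH:7]=[CH2:4]`

Notes to self, azide plus boron alkene. Five reacting atoms form the ring at the transition state: N8, N5 and N6 of the azide `Fc1ccc([N:8]=[N+:5]=[N-:6])cc1`, and C4 and C7 of the alkene `COB(OC)[CH:7]=[CH2:4]`. Reading the azide: N8 carries the fluorophenyl group, N5 is the central nitrogen with a formal plus charge, and N6 is the bare terminal nitrogen with a formal minus charge. Reading the alkene: C7 carries the boron with its two methoxy groups, and C4 is the methylene end. The outer atoms of the azide unit are N8 and N6, the alkene offers C4 and C7, and each has to find a partner. That leaves two pairings.

One pairing is drawn as `Fc1ccc([N:8]=[N+:5]=[N-:6])cc1.COB(OC)[CH:7]=[CH2:4]>>COB(OC)[C@@H:7]1[N:6]=[N:5][N:8](c2ccc(F)cc2)[CH2:4]1`. N8-C4 forms and N6-C7 forms, giving `COB(OC)[C@H:7]1[CH2:4][N:8](c2ccc(F)cc2)[N:5]=[N:6]1`. The boron-bearing carbon is now bonded to the terminal nitrogen, and the aryl-bearing N8 to the methylene carbon. Walking round that ring: C7, N6, N5, N8, C4, back to C7.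

The other pairing is drawn as `Fc1ccc([N:8]=[N+:5]=[N-:6])cc1.COB(OC)[CH:7]=[CH2:4]>>COB(OC)[C@@H:7]1[N:8](c2ccc(F)cc2)[N:5]=[N:6][CH2:4]1`. N8-C7 forms and N6-C4 forms, giving `COB(OC)[C@H:7]1[CH2:4][N:6]=[N:5][N:8]1c1ccc(F)cc1`. Here the boron-bearing carbon is bonded directly to the aryl-bearing nitrogen. Walking round: C7, N8, N5, N6, C4, back to C7.

Both products are five-membered rings with a double bond between N5 and N6 and no formal charges. On both paths the carbon-carbon double bond between C4 and C7 drops to a single bond, and N8-N5 drops to a single bond too. Each path makes two carbon-nitrogen bonds, and what differs is the pairing.

Open questions for this fork. Which pairing has the smaller barrier? How long are the new bonds at each transition state? Do the two products differ in energy?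

Take the substituted carbon at terminal nitrogen path. Its saddle point shows 2.10 Å for N8-C4 and 2.21 Å for N6-C7 at the transition state of the substituted carbon at terminal nitrogen path. Bond orders come in here: the bond orders are of Wiberg's kind, in the IAO basis, at B3LYP-D3(BJ)/def2-SVP. Do N8-C4 and N6-C7 keep pace on the way there? On average the two forming bonds stand at 35% of their change in bond order at the transition state of the substituted carbon at terminal nitrogen path, and at the transition state of the substituted carbon at terminal nitrogen path, N8-C4 and N6-C7 are about equally far along.

Same questions for the substituted carbon at substituted nitrogen path, where N8-C7 and N6-C4 are the new bonds. The optimised structure there has 2.20 Å for N8-C7 and 2.06 Å for N6-C4 at the transition state of the substituted carbon at substituted nitrogen path. On average the two forming bonds stand at 36% of their change in bond order.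

Now the energies. Here the level is ωB97M-V/def2-TZVP//B3LYP-D3(BJ)/def2-SVP in the gas phase, energies are told in electronic energy and a barrier is measured from the separated molecules, save where something else is named. From the substituted carbon at substituted nitrogen path to the substituted carbon at terminal nitrogen path the barrier in electronic energy above the separated molecules at ωB97M-V/def2-TZVP//B3LYP-D3(BJ)/def2-SVP in the gas phase goes down by 1.3 kcal/mol, from 16.3 kcal/mol to 15.0 kcal/mol. On that count, the substituted carbon at terminal nitrogen path is favoured over the substituted carbon at substituted nitrogen path, of the paths computed.

What about the products? The reaction energy in electronic energy between the separate, relaxed molecules of the two sides at ωB97M-V/def2-TZVP//B3LYP-D3(BJ)/def2-SVP in the gas phase on the substituted carbon at substituted nitrogen path, -30.4 kcal/mol, and that on the substituted carbon at terminal nitrogen path, -30.6 kcal/mol, are about the same.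

Next, the two transition states side by side. How far have the forming bonds come on each path? The mean share of their change in bond order that the two forming bonds have made at the transition state of the substituted carbon at substituted nitrogen path, 36%, and that at the transition state of the substituted carbon at terminal nitrogen path, 35%, are about the same. Where on the path do the saddle points stand? The transition state is early in both paths. How evenly do the two forming bonds share the work? The synchronicity at the transition state of the substituted carbon at substituted nitrogen path, 0.85, is smaller than that at the transition state of the substituted carbon at terminal nitrogen path, 0.96.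

Then the lengths, pair by pair. N8-C4 at the transition state of the substituted carbon at terminal nitrogen path, 2.10 Å, is shorter than N6-C7, 2.21 Å. N6-C4 at the transition state of the substituted carbon at substituted nitrogen path, 2.06 Å, is shorter than N8-C7, 2.20 Å.

One last pair of barriers: the barrier in electronic energy above the separated molecules at B3LYP-D3(BJ)/def2-SVP in the gas phase on the substituted carbon at substituted nitrogen path, 9.0 kcal/mol, and that on the substituted carbon at terminal nitrogen path, 8.8 kcal/mol, are about the same.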